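`C/[C:8](N)=[CH:3]/[C:6](O)=[CH:2]\C`

What does one extra methyl group on the carbon that closes the ring do to the climb into a cyclobutene?

The two starting materials are open-chain dienes that carry a hydroxyl group on C6 and an amino group on C8. The methyl member is `C/[C:8](N)=[CH:3]/[C:6](O)=[CH:2]\C`, and it goes to `C[C:8]1(N)[CH:3]=[C:6](O)[CH:2]1C`. The hydrogen member is `C/[CH:2]=[C:6](O)\[CH:3]=[CH:8]/N`, and it goes to `C[CH:2]1[CH:8](N)[CH:3]=[C:6]1O`. The only thing that differs is the group on C8: a methyl group in one case, a hydrogen in the other.

The drawn structures show what has to happen. The two ends of the diene meet and C8-C2 forms, which closes a ring of four atoms. C6-C2 drops to a single bond. C6-C3 rises to a double bond. C8-C3 drops to a single bond. The varied group therefore sits directly on a reacting atom, the one that takes up the new bond and that ends up with four single bonds in the product. In the methyl member that carbon bears the amino group, the methyl group and two ring carbons.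

That leaves several things open. How high is the barrier in each case, and in which direction does the methyl group move it? How far has the new bond come at the top of the climb? What charge sits on C8 there? Where does the step end in energy?

Energies come first, and a convention is needed for them: the level is ωB97M-V/def2-TZVP//B3LYP-D3(BJ)/def2-SVP in the gas phase and the energies are given in electronic energy, unless something else is named; a barrier is counted from the minimum at the reactant end of the path. For the climb, the calculation gives that from the hydrogen member to the methyl member the barrier in electronic energy above the minimum at the reactant end of the path at ωB97M-V/def2-TZVP//B3LYP-D3(BJ)/def2-SVP in the gas phase goes down by 1.7 kcal/mol, from 53.8 kcal/mol to 52.1 kcal/mol.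

Now the two transition states. A word on the bookkeeping: bond orders are Wiberg bond orders in the IAO basis and charges are IAO charges, at B3LYP-D3(BJ)/def2-SVP. The group stands on C8. C8-C2 is the bond to ask about at once, along with its other end, C2. According to the calculation, the two members are about the same in the share of its change in bond order that C8-C2 has made and the charge on C2, all at the transition state. As for the place of the saddle point along the path, the transition state is central in both members.

Next comes C8 itself, the atom that carries the change. Here the calculation finds that the charge on C8 at the transition state of the hydrogen member, 0.05 e, is more negative than that at the transition state of the methyl member, 0.20 e.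

Then the end of the step, the four-membered ring. The calculation gives that the reaction energy in electronic energy between the minima at the two ends of the path at ωB97M-V/def2-TZVP//B3LYP-D3(BJ)/def2-SVP in the gas phase for the methyl member, 12.2 kcal/mol, is higher than that for the hydrogen member, 10.5 kcal/mol.

How do the barriers look when the energy is taken at the level of the geometries themselves? There the calculation gives a barrier for the hydrogen member of 51.1 kcal/mol in electronic energy above the minimum at the reactant end of the path at B3LYP-D3(BJ)/def2-SVP in the gas phase. For the other diene it gives a barrier for the methyl member of 49.6 kcal/mol in electronic energy above the minimum at the reactant end of the path at B3LYP-D3(BJ)/def2-SVP in the gas phase.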